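`C[C@@:1]1(C(F)(F)F)[CH2:7][C:9](=O)[O:3]1`

A methyl group and a trifluoromethyl group sit on C1, and a methylene group, C7, stands next to it, in the reaction `C[C@@:1]1(C(F)(F)F)[CH2:7][C:9](=O)[O:3]1>>C[C:1](C(F)(F)F)=[O:3].O=[C:9]=[CH2:7]`. The step drawn here, read from left to right, is a [2+2] cycloreversion of a beta-lactone to a ketene and a carbonyl compound. The reactant, `C[C@@:1]1(C(F)(F)F)[CH2:7][C:9](=O)[O:3]1`, is the beta-lactone, a cyclic ester with a four-membered ring of three carbons and one oxygen. C1 is joined to O3 and to C7, and C9, the carbonyl carbon of the ester, is joined to the same two atoms, with O3 as the ester oxygen. C1 bears four different groups in the reactant and is drawn as a stereocentre. The product side holds two molecules. One is the carbonyl compound, `C[C:1](C(F)(F)F)=[O:3]`, a ketone with O3 as its carbonyl oxygen on C1; this molecule has no stereocentre. The other is the ketene, `O=[C:9]=[CH2:7]`, where C9 has two neighbours, each held by a double bond. Two bonds break: C7-C1 and O3-C9. C1-O3 rises to a double bond, and C7-C9 rises to a double bond. Of the four ring atoms, C1 and O3 end up in the ketone, C7 and C9 in the ketene. Throughout this class one molecule becomes two; a reaction energy here is the product side's energy less the reactant side's, taken between the separate, relaxed molecules of the two sides; the geometries, the harmonic frequencies and the energies all come from one level, B3LYP-D3(BJ)/def2-SVP in the gas phase. In electronic energy the reaction energy is 33.9 kcal/mol, with zero-point energy 28.5 kcal/mol: this step's correction comes to -5.4 kcal/mol. The correction is a change in zero-point energy, the energy that every vibration keeps even at absolute zero: where one molecule splits, some of its vibrations turn into translation and rotation of the two parts, which takes from the product side's zero-point energy. Over 8,144 computed steps of every class in which one molecule becomes two (up to 24 non-hydrogen atoms), the corrections have their median at -3.8 kcal/mol; -5.0 kcal/mol to -2.4 kcal/mol holds four in five; so a step of no known class is estimated by its electronic reaction energy less 3.8 kcal/mol, with 1.4 kcal/mol as the margin. Narrowed to this class (167 counted steps) the median correction is -5.1 kcal/mol and four in five fall between -5.8 kcal/mol and -4.6 kcal/mol; this step's own correction lies inside that range. On a further step of the class the estimate of the reaction energy with zero-point energy is its electronic reaction energy less 5.1 kcal/mol, give or take 0.7 kcal/mol, that range's farthest reach from its median; both margins are on the correction between the two kinds of energy, neither on the level's own error. On this step, by the count of molecules alone, 33.9 kcal/mol less 3.8 kcal/mol gives 30.1 kcal/mol, 1.6 kcal/mol from the computed 28.5 kcal/mol: outside the count's margin of 1.4 kcal/mol. By the class's rule the estimate is 33.9 kcal/mol less 5.1 kcal/mol, or 28.8 kcal/mol: a gap of 0.3 kcal/mol to the computed 28.5 kcal/mol, inside that rule's margin of 0.7 kcal/mol; the nearer estimate is the class's.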